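Which groups sit on the reacting atoms? In `[CH:3]#[N+:5][S-:9]` the chain runs from C3, which carries one hydrogen, through N5 to S9. N5 bears the formal positive charge and S9 the formal negative charge. In `c1coc([C:4]2=[CH:6]CCC2)n1` the double bond of a cyclopentene ring joins C4 and C6. C4 bears an oxazole ring, attached through the oxazole carbon that lies between oxygen and nitrogen, and has no hydrogen. C6 carries one hydrogen. Each of the two alkene carbons is also bonded to a methylene group of the cyclopentene ring.

In which ways can the two molecules join? Both ends of the chain bond to the double bond, and the two paths differ in which end goes to which carbon. On path 2, C3-C4 forms and S9-C6 forms: `[CH:3]#[N+:5][S-:9].c1coc([C:4]2=[CH:6]CCC2)n1>>c1coc([C@@:4]23CCC[C@@H:6]2[S:9][N:5]=[CH:3]3)n1`. On path 1, C3-C6 forms and S9-C4 forms: `[CH:3]#[N+:5][S-:9].c1coc([C:4]2=[CH:6]CCC2)n1>>c1coc([C@:4]23CCC[C@H:6]2[CH:3]=[N:5][S:9]3)n1`. In both products C3-N5 is drawn as a double bond and C4-C6 as a single bond.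

What should one expect from these structures? The forecaster reasoned that the long bond from sulfur would reach C4 with ease. It reasoned that a short bond from C3 to that same carbon would give a tight transition state. The forecaster expected the carbon-carbon bond to run ahead in these additions. It reasoned that path 1 would then leave developing charge or radical character on C4, where the oxazole ring could delocalize it. It reasoned that path 2 would leave that character on C6, a bare carbon with no stabilising group. The forecaster judged that both effects would point the same way. The forecaster expected that path 1 would have the lower barrier, and it thought that the gap would be clear.

Unless something else is named, an energy here is an electronic energy at ωB97M-V/def2-TZVP on geometries from B3LYP-D3(BJ)/def2-SVP in the gas phase, and a barrier is counted from the separated molecules. On the order of the two barriers, the blind forecast that path 1 would have the lower barrier does not hold: the barrier in electronic energy above the separated molecules at ωB97M-V/def2-TZVP//B3LYP-D3(BJ)/def2-SVP in the gas phase on path 2, 7.3 kcal/mol, is lower than that on path 1, 8.4 kcal/mol. The blind forecast of 2.5 kcal/mol for the gap by which path 1 would lie below the other, both barriers taken in electronic energy above the separated molecules at ωB97M-V/def2-TZVP//B3LYP-D3(BJ)/def2-SVP in the gas phase, came out 3.6 kcal/mol too large.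

By bond order is meant the Wiberg bond order in the IAO basis, at B3LYP-D3(BJ)/def2-SVP. With that measure in hand, what do the two transition states look like? The transition state is early in both paths. On the route that joins C3 to the oxazole-bearing carbon, C3-C4 stands at 28% of its change in bond order at the transition state of path 2, and S9-C6 stands at 30% of its change in bond order. S9-C6 and C3-C4 are about equally far along at the transition state of path 2. Turning to the route that joins S9 to that carbon, C3-C6 stands at 30% of its change in bond order at the transition state of path 1, and S9-C4 stands at 17% of its change in bond order.

Set side by side, how do the two saddle points compare? For the overall progress of the new bonds, the mean share of their change in bond order that the two forming bonds have made at the transition state of path 2, 29%, is larger than that at the transition state of path 1, 23%. The next question is the balance between those two bonds, and here the synchronicity at the transition state of path 2, 0.98, is larger than that at the transition state of path 1, 0.72.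

Do the products differ in energy? The oxazole ring stands on C4 in both, with S9 as its neighbour on path 1 and C3 as its neighbour on path 2. For the two products, the reaction energy in electronic energy between the separate, relaxed molecules of the two sides at ωB97M-V/def2-TZVP//B3LYP-D3(BJ)/def2-SVP in the gas phase on path 1, -51.4 kcal/mol, and that on path 2, -50.9 kcal/mol, are about the same.

Now the two barriers side by side. Path 2 is favoured over path 1, of the paths computed, and the barrier in electronic energy above the separated molecules at ωB97M-V/def2-TZVP//B3LYP-D3(BJ)/def2-SVP in the gas phase of path 2 lies 1.1 kcal/mol below that of path 1. Only a minority of the levels tried name this path. One of the others is the level of the geometries: the barrier in electronic energy above the separated molecules at B3LYP-D3(BJ)/def2-SVP in the gas phase on path 1, 2.3 kcal/mol, is lower than that on path 2, 3.6 kcal/mol.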